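`COC(=O)[N-:6]/[N+:3](C)=[N:2]/C.CS[C:8]#[CH:7]>>COC(=O)[N:6]1[N:3](C)[N:2](C)[CH:7]=[C:8]1SC`

`COC(=O)[N-:6]/[N+:3](C)=[N:2]/C.FC(F)(F)[C:8]#[CH:7]>>COC(=O)[N:6]1[N:3](C)[N:2](C)[CH:7]=[C:8]1C(F)(F)F`

Read from left to right, both reactions drawn here are of one class: each is a 1,3-dipolar cycloaddition of an azimine to an alkyne.

The methylthio member and the trifluoromethyl member start from one azimine, a chain of three nitrogen atoms. N2 carries a methyl group and is double-bonded to N3; N3 carries a second methyl group and the formal positive charge; N6 carries the formal negative charge and a methoxycarbonyl group. The partner in each member is a terminal alkyne, with a hydrogen on C7 and the triple bond C7-C8.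

The bond changes are common to the two reactions. Two bonds form: N2-C7 joins one end of the nitrogen chain to the alkyne carbon that bears hydrogen, and N6-C8 joins the other end to the substituted alkyne carbon. No bond of the drawing breaks. N2-N3 drops to a single bond, and the triple bond C7-C8 stands as a double bond in the product.

The one group that is changed sits on C8, an atom that gains a bond, the new one to N6. The methylthio member has a methylthio group there, attached through sulfur; the trifluoromethyl member has a trifluoromethyl group, attached through its carbon.

Each product is a neutral five-membered ring of N6, N3, N2, C7 and C8. Methyl groups stand on N2 and N3, the methoxycarbonyl group on N6, hydrogen on C7, and the varied group on C8.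

No lower barrier is named where the two lie within 1.0 kcal/mol; either member's barrier starts from the separated molecules; both kinds of energy are asked on one set of geometries, optimised at B3LYP-D3(BJ)/def2-SVP, with the harmonic frequencies from there; the level and the medium stay the same throughout: B3LYP-D3(BJ)/def2-SVP, in the gas phase; 298.15 K and 1 atm, ideal gas, are the conditions of the free energies; at the saddle point the two molecules move as one: of two molecules' translation and rotation only one molecule's is left, and the free energy counts that loss where the electronic energy does not.

The methylthio member's barrier stands at 5.3 kcal/mol and the trifluoromethyl member's at 3.8 kcal/mol in electronic energy; the trifluoromethyl member's is the lower by 1.5 kcal/mol.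

In free energy the calculation gives 19.4 kcal/mol for the methylthio member and 17.5 kcal/mol for the trifluoromethyl member; the trifluoromethyl member's is the lower by 1.9 kcal/mol.

Going from electronic energy to free energy, the barrier of the methylthio member moves by +14.1 kcal/mol, that of the trifluoromethyl member by +13.7 kcal/mol; with its sign, as the trifluoromethyl member's barrier less the methylthio member's, the gap reads -1.5 kcal/mol and then -1.9 kcal/mol: a move of 0.4 kcal/mol.

With 532 pairs of 359 reactions of this class counted, the median size of a barrier's move is 13.1 kcal/mol, that of a gap's move 0.5 kcal/mol; 1.0 kcal/mol or less holds for eight of ten gaps; counted over the 355 pairs whose gap is called in electronic energy: the same order in free energy in 315, the other order in 1, too close to call in 39; the count holds this pair too.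

Turning to a further pair of the class, take the gap in electronic energy as the estimate of the gap in free energy, usually to within 1.0 kcal/mol; a single barrier is another matter: its median move, 13.1 kcal/mol, is at least twice the gap's, 0.5 kcal/mol; how true the harmonic treatment is lies outside these numbers.

This pair's gap moves by 0.4 kcal/mol, within the 1.0 kcal/mol that eight of ten keep; the order of the two holds, with the trifluoromethyl member the lower in electronic energy as in free energy.

How often such an estimate holds was counted on some computed cases of the class; for further cases it may hold less often.

Outside that comparison, on the same geometries, the more reliable ωB97M-V/def2-TZVP gives electronic barriers of 14.2 kcal/mol for the methylthio member and 10.8 kcal/mol for the trifluoromethyl member.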